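`O=c1o[cH:5][cH:4][cH:9][c:1]1F.[CH:6]#[CH:7]>>O=C1O[C@H:5]2[CH:4]=[CH:9][C@:1]1(F)[CH:6]=[CH:7]2`

`O=c1o[cH:5][cH:4][cH:9][c:1]1F.FC(F)[C:7]#[CH:6]>>O=C1O[C@H:5]2[CH:4]=[CH:9][C@:1]1(F)[CH:6]=[C:7]2C(F)F`

Each of the two reactions drawn here, read from left to right, is a Diels-Alder reaction of a 2-pyrone with an alkyne.

The hydrogen member and the difluoromethyl member start from the same molecule, a six-membered lactone ring that holds one ring oxygen, a carbonyl carbon and four further ring carbons. Fluorine sits on C1, the ring carbon next to the carbonyl carbon. C9 and C4 each carry hydrogen and stand between C1 and C5, and C5 carries hydrogen and is bonded to the ring oxygen. The partner in each reaction is an alkyne with the triple bond C6-C7, and C6 carries hydrogen in both. Two bonds form, C1-C6 and C5-C7, and no bond breaks. C9-C4 rises to a double bond, C1-C9 and C4-C5 drop to single bonds, and C6-C7 is a double bond in the product.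

The one change is the group on C7. In the hydrogen member it is a hydrogen atom, and the alkyne is acetylene itself. In the difluoromethyl member it is a difluoromethyl group, one carbon bearing two fluorines and one hydrogen. The group stands directly on a reacting atom, the one that takes the new bond to C5. Each product is a bridged bicycle with C1 and C5 as bridgeheads, joined by three two-atom bridges: C9-C4, C6-C7, and the carbonyl carbon with the ring oxygen.

Both members' barriers are counted from the separated molecules; which barrier is the lower is said only for gaps over 1.0 kcal/mol; the energies at both levels rest on the geometries optimised at B3LYP-D3(BJ)/def2-SVP; the barriers are given in electronic energy, in the gas phase.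

At B3LYP/def2-SVP the barrier is 24.1 kcal/mol for the hydrogen member and 22.2 kcal/mol for the difluoromethyl member: the difluoromethyl member has the lower barrier, by 1.9 kcal/mol.

The hydrogen member comes to a barrier of 17.4 kcal/mol at B3LYP-D3(BJ)/def2-SVP, the difluoromethyl member to one of 14.0 kcal/mol; between the two lies a gap of 3.4 kcal/mol, the difluoromethyl member being the lower.

Between B3LYP/def2-SVP and B3LYP-D3(BJ)/def2-SVP the two barriers move by -6.7 kcal/mol (the hydrogen member) and -8.2 kcal/mol (the difluoromethyl member); taken as the difluoromethyl member's barrier less the hydrogen member's, the gap is -1.9 kcal/mol at B3LYP/def2-SVP and -3.4 kcal/mol at B3LYP-D3(BJ)/def2-SVP, a move of 1.5 kcal/mol.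

Taking the counted pairs of the class together, 533 pairs of 315 reactions, the same change of level moves a barrier by 9.3 kcal/mol in the median and a pair's gap by 0.9 kcal/mol, sizes without sign; eight of ten gaps move by 2.0 kcal/mol or less; among the 329 pairs with a called gap at B3LYP/def2-SVP the order is the same at B3LYP-D3(BJ)/def2-SVP for 238, the other way round for 6 and too close to call for 85; the count takes in this pair too.

Where a further pair of the class comes in, the gap at B3LYP/def2-SVP carries over to B3LYP-D3(BJ)/def2-SVP as it is, within 2.0 kcal/mol in eight cases of ten; the barriers themselves move at least twice as far: 9.3 kcal/mol in the median against 0.9 kcal/mol; what is counted is what the change of level does to a pair's gap, not the error of either level.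

For this pair the gap's move is 1.5 kcal/mol: within the 2.0 kcal/mol that covers eight cases of ten; the order of the two holds, with the difluoromethyl member the lower at B3LYP/def2-SVP as at B3LYP-D3(BJ)/def2-SVP.

How often such an estimate holds was counted on some computed cases of the class; for further cases it may hold less often.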